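Study notes on one step, written so I can pick this up again cold. The step as drawn: `COC[C:4]#[N+:3][CH2-:9].C[C:8](C)=[N:1]C(F)(F)F>>COC[C:4]1=[N:3][CH2:9][N:1](C(F)(F)F)[C:8]1(C)C`.

Start on the left. In `COC[C:4]#[N+:3][CH2-:9]` the reacting chain runs C4, N3, C9. C4 is triple-bonded to N3, N3 carries the formal positive charge, and C9 is a methylene end with the formal negative charge. The one substituent on that chain is the methoxymethyl group on C4. In `C[C:8](C)=[N:1]C(F)(F)F` C8 is double-bonded to N1. C8 carries two methyl groups and N1 carries the trifluoromethyl group, so neither end of that double bond has a hydrogen on it.

The step drawn here, read from left to right, is a 1,3-dipolar cycloaddition of a nitrile ylide to an imine.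

Now compare the two sides. The right side, `COC[C:4]1=[N:3][CH2:9][N:1](C(F)(F)F)[C:8]1(C)C`, contains a five-membered ring. Two bonds form, C4-C8 and C9-N1. C8-N1 drops to a single bond, and C4-N3 drops from a triple to a double bond. The two methyl groups stay on C8, which now stands between C4 and N1 in the ring. The trifluoromethyl group stays on N1, and N1 is now bonded to the methylene carbon C9. Those are the atoms to keep an eye on.

Conventions for these notes: unless the sentence names something else, read every energy as electronic energy at B3LYP-D3(BJ)/def2-SVP in the gas phase and every barrier as measured from the complex of the two partners. Also, the bond orders are of Wiberg's kind, in the IAO basis. The path runs in one stage.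

Now follow C4, C8, C9 and N1 along the path, from the reactant end onward. Where does the transition state lie? The transition state comes at 46% of the stretch of the path in which the bonds change. Now C4 with C8, and C9 with N1. 46% into the stretch of the path in which the bonds change, the electronic energy at B3LYP-D3(BJ)/def2-SVP in the gas phase stands at 8.0 kcal/mol above the complex of the two partners; C4-C8 is 2.13 Å long (bond order 0.36), C9-N1 is 2.62 Å long (0.15).

How high is that saddle point? The calculation finds an 8.0 kcal/mol barrier at B3LYP-D3(BJ)/def2-SVP in the gas phase, in electronic energy, above the complex of the two partners. Right beside it stands a 9.0 kcal/mol barrier at ωB97M-V/def2-TZVP//B3LYP-D3(BJ)/def2-SVP in the gas phase, in electronic energy, above the complex of the two partners.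

Which of the two new bonds has come further at the transition state? At the transition state, C4-C8 is further along than C9-N1.

Do C4-C8 and C9-N1 change together or one after the other? Along the path C4-C8 changes before C9-N1. And where along the way is each of them halfway? C4-C8 is half changed at 53% of the stretch of the path in which the bonds change, and C9-N1 is half changed at 71% of that stretch.

Then back to the same atoms, C4 with C8 and C9 with N1. 99% into the stretch of the path in which the bonds change, the electronic energy at B3LYP-D3(BJ)/def2-SVP in the gas phase stands at 37.7 kcal/mol below the complex of the two partners; C4-C8 is 1.57 Å long (bond order 0.94), C9-N1 is 1.66 Å long (0.86). The point at 99% of that stretch is not the path's end: its energy stands 13.8 kcal/mol above the minimum at the product end of the path. For the whole step there is a reaction energy of -51.5 kcal/mol at B3LYP-D3(BJ)/def2-SVP in the gas phase, in electronic energy, between the minima at the two ends of the path.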